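In `CC[C:8]1=[CH:2][CH2:5][S:7](=O)(=O)[CH2:6][CH:10]=[C:4]1C>>CC/[C:8]([CH:2]=[CH2:5])=[C:4](\C)[CH:10]=[CH2:6].O=[S:7]=O`, the sulfur atom S7 carries two oxygen atoms and is bonded to two methylene carbons, C5 and C6; the ring neighbour of C5 is C2 and the ring neighbour of C6 is C10, and each of these two carbons bears one hydrogen. As drawn, from left to right, this step is a cheletropic loss of sulfur dioxide from a 2,7-dihydrothiepine 1,1-dioxide to a hexa-1,3,5-triene whose middle double bond is cis along the chain. In the triene that forms, the chain runs cis through the middle double bond, so the two other groups on that bond, one of them a methyl group, stand cis to each other; whether the bond is labelled E or Z depends only on the priority ranks of its groups.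

The reactant is a seven-membered ring of six carbon atoms and one sulfur atom. Its two carbon-carbon double bonds, C2-C8 and C4-C10, are joined through the single bond C8-C4. An ethyl group stands on C8 and a methyl group on C4. Two separate molecules stand on the product side: the open-chain triene, whose six chain carbons are C5, C2, C8, C4, C10 and C6 in that order, with a methylene end at C5 and another at C6, and sulfur dioxide, in which S7 is doubly bonded to each of its two oxygen atoms. Two bonds break, C5-S7 and C6-S7. No bond forms between atoms that are unconnected in the reactant. Along the carbon chain, C5-C2, C8-C4 and C10-C6 each rise to a double bond, and C2-C8 and C4-C10 each drop to a single bond.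

The geometries come from B3LYP-D3(BJ)/def2-SVP and stay the same at both levels; the energies are electronic, in the gas phase; a reaction energy is the difference between the separate, relaxed molecules of the two sides. The reaction energy of this step is 17.1 kcal/mol at B3LYP-D3(BJ)/def2-SVP, 20.9 kcal/mol at B3LYP-D3(BJ)/def2-TZVP; the shift is +3.8 kcal/mol. Over 137 counted steps of this class, the median shift is +3.2 kcal/mol, with eight of ten between +1.7 kcal/mol and +3.9 kcal/mol; this step, one of those counted, lies inside that span. For a further step of this class, the estimate of the reaction energy at B3LYP-D3(BJ)/def2-TZVP is the value at B3LYP-D3(BJ)/def2-SVP plus 3.2 kcal/mol; the margin is 1.5 kcal/mol (how far the span above reaches from its median); it is the shift's spread that the margin measures: how near either level comes to the true value is another matter. This step by the rule: 17.1 kcal/mol plus 3.2 kcal/mol comes to 20.3 kcal/mol; the value computed at B3LYP-D3(BJ)/def2-TZVP is 20.9 kcal/mol, a gap of 0.6 kcal/mol, inside the margin.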